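`[c:8]1([c:2](-[n:6]2[n:4]c(c([c:1]2[NH:5]c2c(cccc2)C(=O)O)-c2cc3c(nccn3)cc2)C(F)(F)F)[cH:9]ccc1)[CH3:7]`

At the centre sits a five-membered pyrazole ring, with N4 and N6 bonded side by side. N6 carries a substituted benzene ring through the bond N6-C2. C1 carries the amine N5, which leads on to a benzoic acid ring; the next ring carbon holds a quinoxaline, and the carbon beside N4 holds a trifluoromethyl group. Here is the whole molecule: `[c:8]1([c:2](-[n:6]2[n:4]c(c([c:1]2[NH:5]c2c(cccc2)C(=O)O)-c2cc3c(nccn3)cc2)C(F)(F)F)[cH:9]ccc1)[CH3:7]`

What moves here? What happens here is the passage of two linked aromatic rings through one plane. Around N6-C2, C8 bears a methyl group, C9 bears a hydrogen, C1 bears a nitrogen substituent and N4 is bare. OrbMol v2 (a neural network potential) supplied both energies and geometries.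

A forecaster studied this drawing and reasoned it through. The forecaster saw very unequal neighbours on the pyrazole: N4 offered only a lone pair, while C1 carried the bulky amine N5, which was taken to keep its internal hydrogen bond to the acid carbonyl. In the flat passage, the methyl on C8 pointing at N4 seemed the kindest placement and cheap to pay for, whereas H9 pointing at N5 looked like the harder contact, eased only by the swing of the aryl group. The splayed outer angles of the five-membered ring were judged to relieve both contacts. The forecaster pictured a strongly twisted start, with conjugation pulling only weakly toward the plane and with dispersion from the neighbouring anilino ring lost on the way through. Adding the methyl term, the hydrogen-amine term and the lost stacking, then subtracting conjugation and relaxation, gave the forecaster a single figure for the barrier.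

How much energy does the turn cost? The scale is gas-phase electronic energy, from the starting minimum, where nothing else is named. The calculation finds a barrier of 7.7 kcal/mol in electronic energy. The barrier rests on a single starting conformer. For the barrier in electronic energy the forecast came to 7.0 kcal/mol, 0.7 kcal/mol too low. The same path gives 9.5 kcal/mol as the free energy of activation at 298 K (low modes treated after Grimme). The end lies at 0.0 kcal/mol in electronic energy against the start, which counts as level. In free energy at 298 K, end minus start is -0.1 kcal/mol.

Which way does the ring pass? At the top of the barrier C1 faces C9 and N4 faces C8. The torsion angle C1-N6-C2-C8 is 180° at the top of the barrier. The passage with C1 facing C8 was not computed. And the twist? The angle between the two ring planes moves from about 60° through 1° at the top of the barrier to about 70°. The forecast of 70° for the twist at the start was about 10° too wide.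

What meets at the two edges? Where C1 passes C9, N5···H9 closes to 2.14 Å at the top of the barrier. On the edge where N4 faces C8, the closest contact at the top of the barrier is N4···H7 at 2.49 Å. At the top of the barrier the angle N6-C2-C9 comes to 118°; it is 118° in the starting form and 119° in the final form. In the starting form N6-C2 is 1.43 Å, at the top of the barrier 1.44 Å, in the final form 1.43 Å. The potential approximates ωB97M-V/def2-TZVPD.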